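`[CH:8]#[N+:1][O-:9].CC(=O)/[CH:7]=[CH:3]/C(C)C`

Let us draw the ring on the board before anything else. The reacting atoms close a ring of five atoms: C8, N1 and O9 from `[CH:8]#[N+:1][O-:9]`, and C7 and C3 from `CC(=O)/[CH:7]=[CH:3]/C(C)C`. Going round, we have C8, N1, O9, C3, C7 and back to C8. The product is `CC(=O)[C@H:7]1[CH:8]=[N:1][O:9][C@@H:3]1C(C)C`, and the whole change is `[CH:8]#[N+:1][O-:9].CC(=O)/[CH:7]=[CH:3]/C(C)C>>CC(=O)[C@H:7]1[CH:8]=[N:1][O:9][C@@H:3]1C(C)C`.

What do the drawn structures tell us? C8-C7 forms, and O9-C3 forms; these two new bonds tie the three-atom partner to the alkene. Inside the three-atom partner, C8-N1 is drawn triple at the start and double in the product. C7-C3 drops to a single bond. C7 carries the acetyl group, and C3 carries the isopropyl group. In the product both substituents stand on neighbouring ring carbons, and O9 is bonded to the carbon with the isopropyl group. The calculation labels the acetyl carbonyl group s-trans to the reacting C7-C3 double bond in the transition state, and we simply keep that label.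

Now the questions we want to write in the corner of the board. Where on the path does the transition state lie? How high is it? Do the bonds change in one go or in separate stages? How long are the two new bonds at different places on the way?

We need two conventions before we walk. For the energies, the level is B3LYP-D3(BJ)/def2-SVP in the gas phase and the energies are given in electronic energy, unless something else is named; a barrier is counted from the complex of the two partners. For the bonds, bond orders are Wiberg bond orders in the IAO basis.

We start near the reactant end and look at the two gaps that the ring has to close, the carbon-carbon one and the oxygen-carbon one. In the calculation, 25% into the stretch of the path in which the bonds change, the electronic energy at B3LYP-D3(BJ)/def2-SVP in the gas phase stands at 14.8 kcal/mol above the complex of the two partners; C8-C7 is 2.27 Å long (bond order 0.21), O9-C3 is 2.41 Å long (0.17).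

Next we ask where the top is. On this path the transition state lies at 31% of the stretch of the path in which the bonds change, and judged by how far the bond changes have come, the transition state is early. The height of that top comes out as a barrier of 15.2 kcal/mol in electronic energy above the complex of the two partners at B3LYP-D3(BJ)/def2-SVP in the gas phase. On the same geometries, the second method puts beside it a barrier of 17.6 kcal/mol in electronic energy above the complex of the two partners at ωB97M-V/def2-TZVP//B3LYP-D3(BJ)/def2-SVP in the gas phase.

Then the matter of stages. We look for any pause between the two ring closures, and the computed bond orders say that along the path the bonds change in one stage. For each new bond we can mark a midpoint on the board: C8-C7 is half changed at 44% of the stretch of the path in which the bonds change, and O9-C3 is half changed at 54% of that stretch.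

Finally we move on toward the product end and look at the same two distances again, now with the ring taking its drawn form and the energy on the other side of the top. The optimised path has it that 76% into the stretch of the path in which the bonds change, the electronic energy at B3LYP-D3(BJ)/def2-SVP in the gas phase stands at 10.0 kcal/mol below the complex of the two partners; C8-C7 is 1.60 Å long (bond order 0.89), O9-C3 is 1.95 Å long (0.65).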